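`C/[N:1]=[CH:4]/[C:3](C(=O)C(F)(F)F)=[C:9](/C)[CH3:6]`

Notes on the drawn structure. N1 carries a methyl group and a double bond to C4, a carbon with one hydrogen. C4 is joined to C3, which bears the trifluoroacetyl group and a double bond to C9. C9 holds two methyl groups; one of them is C6, the carbon that carries H6.

The step as drawn: `C/[N:1]=[CH:4]/[C:3](C(=O)C(F)(F)F)=[C:9](/C)[CH3:6]>>C[NH:1]/[CH:4]=[C:3](/C(=O)C(F)(F)F)[C:9](C)=[CH2:6]`

As drawn, from left to right, this step is a [1,5] sigmatropic shift of hydrogen from a methyl group, cis to the imine carbon and facing the lone pair of nitrogen, to the nitrogen of a 1-azadiene, giving a dienamine. H6 has to leave C6 and end up on N1, so H6-N1 forms and H6-C6 breaks. Along the chain in between, C6-C9 rises to a double bond, C9-C3 drops to a single bond, C3-C4 rises to a double bond and C4-N1 drops to a single bond.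

The saddle point and the minima on both sides were optimised at B3LYP-D3(BJ)/def2-SVP in the gas phase. Every other level here is a single point on those geometries. What does each of these levels do to the barrier of this one saddle point? How high is the barrier at each level? And what reaction energy comes out at each?

Convention for these notes: energies are given in electronic energy at B3LYP-D3(BJ)/def2-SVP in the gas phase and a barrier is counted from the reactant at its lowest located minimum, unless something else is named.

Shifts come first, starting inside the family of the geometry's own level. In the calculation, from B3LYP-D3(BJ)/def2-SVP to B3LYP/6-31G(d)//B3LYP-D3(BJ)/def2-SVP the barrier, counted from the reactant at its lowest located minimum, rises by 4.0 kcal/mol; both barriers are in electronic energy in the gas phase. Still in that family, from B3LYP-D3(BJ)/def2-SVP to B3LYP-D3(BJ)/def2-TZVP//B3LYP-D3(BJ)/def2-SVP the barrier, counted from the reactant at its lowest located minimum, rises by 1.5 kcal/mol; both barriers are in electronic energy in the gas phase. With a second family on the same basis set, from B3LYP-D3(BJ)/def2-SVP to PBE0-D3(BJ)/def2-SVP//B3LYP-D3(BJ)/def2-SVP the barrier, counted from the reactant at its lowest located minimum, falls by 1.9 kcal/mol; both barriers are in electronic energy in the gas phase. For the third family, from B3LYP-D3(BJ)/def2-SVP to ωB97X-D/def2-SVP//B3LYP-D3(BJ)/def2-SVP the barrier, counted from the reactant at its lowest located minimum, rises by 1.9 kcal/mol; both barriers are in electronic energy in the gas phase. With that family's other basis set, from B3LYP-D3(BJ)/def2-SVP to ωB97X-D/def2-TZVP//B3LYP-D3(BJ)/def2-SVP the barrier, counted from the reactant at its lowest located minimum, rises by 3.6 kcal/mol; both barriers are in electronic energy in the gas phase.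

As for the barriers themselves, the barrier in electronic energy above the reactant at its lowest located minimum in the gas phase, always with the saddle point and the minima on both sides as optimised at B3LYP-D3(BJ)/def2-SVP, comes to 17.6 kcal/mol at B3LYP-D3(BJ)/def2-SVP, 21.6 kcal/mol at B3LYP/6-31G(d), 19.1 kcal/mol at B3LYP-D3(BJ)/def2-TZVP, 15.7 kcal/mol at PBE0-D3(BJ)/def2-SVP, 19.5 kcal/mol at ωB97X-D/def2-SVP and 21.2 kcal/mol at ωB97X-D/def2-TZVP.

Now the reaction energies, in the same order of levels. The computed minima give a reaction energy of -7.5 kcal/mol in electronic energy between the reactant and the product, each at its lowest located minimum at B3LYP-D3(BJ)/def2-SVP in the gas phase. Inside that family, the single points give a reaction energy of -3.6 kcal/mol in electronic energy between the reactant and the product, each at its lowest located minimum at B3LYP/6-31G(d)//B3LYP-D3(BJ)/def2-SVP in the gas phase and a reaction energy of -8.3 kcal/mol in electronic energy between the reactant and the product, each at its lowest located minimum at B3LYP-D3(BJ)/def2-TZVP//B3LYP-D3(BJ)/def2-SVP in the gas phase. The second family has a reaction energy of -8.3 kcal/mol in electronic energy between the reactant and the product, each at its lowest located minimum at PBE0-D3(BJ)/def2-SVP//B3LYP-D3(BJ)/def2-SVP in the gas phase. The third has a reaction energy of -7.6 kcal/mol in electronic energy between the reactant and the product, each at its lowest located minimum at ωB97X-D/def2-SVP//B3LYP-D3(BJ)/def2-SVP in the gas phase and a reaction energy of -7.8 kcal/mol in electronic energy between the reactant and the product, each at its lowest located minimum at ωB97X-D/def2-TZVP//B3LYP-D3(BJ)/def2-SVP in the gas phase.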